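`CC(C)C[S:9][O:2][CH2:7][C:1]#[CH:6]`

One bond has to be made, C6-S9, and one has to be broken, C7-O2: you read both off the reaction as drawn, `CC(C)C[S:9][O:2][CH2:7][C:1]#[CH:6]>>CC(C)C[S@:9]([CH:6]=[C:1]=[CH2:7])=[O:2]`. As drawn, from left to right, this step is a [2,3]-sigmatropic rearrangement of a propargylic sulfenate to an allenyl sulfoxide.

What is the reactant? Read it along the chain: an isobutyl group on S9, S9 joined to O2, O2 joined to the methylene carbon C7, C7 joined to C1, and C1 joined by a triple bond to C6, which bears one hydrogen. So this is an open chain with a terminal alkyne at its end, and sulfur and oxygen stand next to one another in the middle of it.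

Which atoms take part? Five of them: S9, O2, C7, C1 and C6. The isobutyl group stays on S9 throughout, and none of its bonds changes. Look at the two ends of that chain of five: S9 at one end, C6 at the other. The new bond C6-S9 joins them, and at the saddle point the reacting atoms form a ring of five atoms. C7-O2 breaks, and the methylene carbon C7 parts from oxygen.

What do the remaining three bonds do? C1-C7 rises to a double bond. O2-S9 rises to a double bond. C6-C1 is a triple bond in the reactant and a double bond in the product.

And what is new in the product? C6, C1 and C7 now make up an allene, with two hydrogens on C7, and S9 bears the isobutyl group, the allenyl carbon C6 and a double bond to O2, drawn as a stereocentre with one configuration.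

The geometries come from B3LYP-D3(BJ)/def2-SVP; the barriers, electronic energies in the gas phase, count from the reactant at its lowest located minimum. Between B3LYP/def2-SVP and B3LYP-D3(BJ)/def2-SVP this step's barrier moves by -2.1 kcal/mol: from 23.8 kcal/mol to 21.7 kcal/mol. Its class, 66 steps computed alike, has a median of -2.3 kcal/mol for that change, with eight of ten from -4.0 kcal/mol to -1.1 kcal/mol: this step lies inside that span. What to allow for on a next step of this class computed alike: 1.7 kcal/mol around the barrier at B3LYP/def2-SVP with the class's median added, as in eight of ten or more of these steps. This step's own sum, 21.5 kcal/mol, misses its barrier at B3LYP-D3(BJ)/def2-SVP by 0.2 kcal/mol: within the allowance; taken as it is, the barrier at B3LYP/def2-SVP misses that at B3LYP-D3(BJ)/def2-SVP by 2.1 kcal/mol; this step is one of the 66 steps counted.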